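In `CCO[C@@H:4](C)[C:5](=O)[CH:7]=[N+:6]=[N-:8]>>CCO[C@@H:4](C)[CH:7]=[C:5]=O.[N:6]#[N:8]`, an ethoxy group, a methyl group and a hydrogen sit on C4, and C4 is bonded to the carbonyl carbon C5, which is bonded in turn to C7, the diazo carbon. The step drawn here, read from left to right, is a Wolff rearrangement. The reactant `CCO[C@@H:4](C)[C:5](=O)[CH:7]=[N+:6]=[N-:8]` is an open-chain alpha-diazo ketone with no ring. C4 is its one stereocentre. C5 bears the carbonyl oxygen and no hydrogen. C7 bears one hydrogen and the diazo group, in which C7 is doubly bonded to N6, N6 is doubly bonded to the terminal N8, and the formal charges are positive on N6 and negative on N8. The right side of the reaction holds two separate molecules, `CCO[C@@H:4](C)[CH:7]=[C:5]=O` and `[N:6]#[N:8]`. Two bonds break: C4-C5, which links the stereocentre to the carbonyl carbon, and C7-N6, which links the carbon chain to the two nitrogens. One bond forms: the new bond C4-C7, which joins the stereocentre to the former diazo carbon. The C5-C7 bond rises to a double bond, and N6-N8 becomes the triple bond of dinitrogen. The organic product is a ketene, in which C5 now bears two double bonds, one to oxygen and one to C7, and C7 bears its hydrogen and C4. As drawn, the configuration at C4 places C7 in the position that C5 has in the reactant. In this class one molecule passes through the saddle point; level, geometries and harmonic frequencies: B3LYP-D3(BJ)/def2-SVP, gas phase; both barriers count from the reactant at its lowest located minimum. Added here is the change in zero-point energy, the energy that a molecule's vibrations keep even at absolute zero. In electronic energy 44.9 kcal/mol, with zero-point energy 41.8 kcal/mol: this reaction's correction comes to -3.1 kcal/mol. 104 reactions counted for the class: a median correction of -3.6 kcal/mol, four in five between -3.9 kcal/mol and -3.3 kcal/mol. A margin of 0.3 kcal/mol around the electronic barrier less 3.6 kcal/mol took in at least four in five of these reactions: keep it for a further reaction. Here: 41.3 kcal/mol with the median correction, 41.8 kcal/mol by the calculation: 0.5 kcal/mol apart, outside the margin.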